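Here are the bonds you have to deal with in `CC(C)(C)[C:6]#[CH:9].Cl[B:1](Cl)[Cl:2]>>CC(C)(C)/[C:6](=[CH:9]/[Cl:2])[B:1](Cl)Cl`: C6-B1 forms, C9-Cl2 forms, and B1-Cl2 breaks. Read the labels on both sides. On the left, C6 carries the tert-butyl group, C9 carries the hydrogen, and B1 holds three chlorines. On the right, B1 is bonded to C6, Cl2 is bonded to C9, and the other two chlorines stay on boron.

The step drawn here, read from left to right, is a haloboration of an alkyne, boron and the halogen adding to one side over four centres.

So what do you want to know about this step? How high is its barrier? Counted from where? What happens to that number if you keep the structures and swap the method? Take these questions in turn, and keep one thing in mind as we go: one saddle point can carry several numbers, and each of them is correct once you say what it is.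

Let us fix the convention: what follows is electronic energy at ωB97M-V/def2-TZVP on geometries from B3LYP-D3(BJ)/def2-SVP in the gas phase, with each barrier counted from the separated molecules, wherever nothing else is named. Now, how high is the saddle point? The calculation finds a barrier of 18.2 kcal/mol above the separated molecules, in electronic energy at ωB97M-V/def2-TZVP//B3LYP-D3(BJ)/def2-SVP in the gas phase.

Where does that count begin? You have two partners here, and they can also meet in a complex. Take that complex as your zero, and the same saddle point carries a barrier of 22.4 kcal/mol above the complex of the two partners, in electronic energy at ωB97M-V/def2-TZVP//B3LYP-D3(BJ)/def2-SVP in the gas phase.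

How far apart do the two zeros lie? Counted from the complex of the two partners the barrier in electronic energy at B3LYP-D3(BJ)/def2-SVP in the gas phase is 6.6 kcal/mol higher than counted from the separated molecules. The depth of the complex is no sharp number here: in a double-zeta basis close partners borrow each other's basis functions, and that lowers both the complex and the transition state by a few kcal/mol against the separated molecules.

On to the third question: what does the method do to the barrier? Keeping the structures of the saddle point and of the minima on both sides as B3LYP-D3(BJ)/def2-SVP gave them, the barrier in electronic energy above the separated molecules in the gas phase is 13.5 kcal/mol at B3LYP-D3(BJ)/def2-SVP, 18.5 kcal/mol at B3LYP-D3(BJ)/def2-TZVP, 20.3 kcal/mol at M06-2X/def2-TZVP, 18.3 kcal/mol at ωB97X-D/6-311+G(d,p) and 18.2 kcal/mol at ωB97M-V/def2-TZVP. Now go through the shifts one at a time. Set against B3LYP-D3(BJ)/def2-SVP, B3LYP-D3(BJ)/def2-TZVP//B3LYP-D3(BJ)/def2-SVP raises the barrier, counted from the separated molecules, by 5.0 kcal/mol; both barriers are in electronic energy in the gas phase. Next in line, set against B3LYP-D3(BJ)/def2-SVP, M06-2X/def2-TZVP//B3LYP-D3(BJ)/def2-SVP raises the barrier, counted from the separated molecules, by 6.8 kcal/mol; both barriers are in electronic energy in the gas phase. Then, set against B3LYP-D3(BJ)/def2-SVP, ωB97X-D/6-311+G(d,p)//B3LYP-D3(BJ)/def2-SVP raises the barrier, counted from the separated molecules, by 4.8 kcal/mol; both barriers are in electronic energy in the gas phase.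

And where does the step lead, once Cl2 has reached C9? The path closes with a reaction energy of -10.2 kcal/mol between the minima at the two ends of the path, in electronic energy at ωB97M-V/def2-TZVP//B3LYP-D3(BJ)/def2-SVP in the gas phase. The step has a reaction energy of -11.5 kcal/mol between the minima at the two ends of the path, in electronic energy at B3LYP-D3(BJ)/def2-SVP in the gas phase.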